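What the forecaster could see was a pair of drawn structures, the list of bonds that change, and the question asked; what it could not see was any energy, length or bond order. The drawn reaction is `N#CC[N:2]=[N+:3]=[N-:7].C[C:5](CO)=[CH2:4]>>C[C@@:5]1(CO)[N:7]=[N:3][N:2](CC#N)[CH2:4]1`, and partner A is `N#CC[N:2]=[N+:3]=[N-:7]`, which bears N2, N3 and N7, and partner B is `[CH2:4]=[C:5](C)CO`, which bears C4 and C5. The drawn change is plain to read. N2 carries the cyanomethyl group, N7 is the free end of the chain of three nitrogens, C4 is the methylene end of the alkene, and C5 bears a methyl and a hydroxymethyl group. N2-C4 forms and N7-C5 forms, and the product `C[C@]1(CO)CN(CC#N)N=N1` holds a ring of five atoms.

The forecaster reasoned that the groups on C5 would keep N7 at a greater distance at the saddle point. It therefore expected N7-C5 to be the longer and N2-C4 the shorter of the two forming bonds. The forecaster judged that neither partner carries a strongly polarising group on a reacting atom, so the difference between the two lengths should stay moderate. For the barrier, the forecaster argued that the linear chain of nitrogens would have to bend before it can bond at both ends. It also expected the starting complex to add some stabilisation that has to be overcome. The forecaster thought the energy released would be moderate, and it concluded that the transition state should be central.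

The geometry comes before the energies. At the optimised saddle point the reacting atoms form a ring of five atoms, and the optimised structure has an N2-C4 distance of 2.18 Å at the transition state. For this contact, the forecast of 2.20 Å for N2-C4 came out 0.02 Å too long, which counts as a hit. The other new contact appears with an N7-C5 distance of 2.22 Å. The forecast of 2.40 Å for N7-C5 came out 0.18 Å too long. Set side by side, N7-C5 at the transition state, 2.22 Å, is longer than N2-C4, 2.18 Å. For reference, the finished ring has an N2-C4 distance of 1.46 Å at the product end of the path and an N7-C5 distance of 1.50 Å.

How far the bonding has come at this point is a separate question from the lengths, and it needs a definition: by bond order is meant the Wiberg bond order in the IAO basis, by charge the IAO charge, at B3LYP-D3(BJ)/def2-SVP. On that measure, the bond order of N2-C4 at the transition state, 0.31, and that of N7-C5, 0.31, are about the same. The calculation also finds that the two forming bonds have made 32% of their change in bond order on average at the transition state, with a synchronicity of 0.99 at the transition state. Within the two partners, the saddle point shows an N2-N3 bond order of 1.40 at the transition state, an N3-N7 bond order of 2.11 and a C4-C5 bond order of 1.54. Along the whole course, along the path the bonds change in one stage. On the place of the saddle point along the path, the blind forecast that the transition state would be central does not hold: the transition state is early.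

The energies need a convention before any of them is quoted: energies are given in electronic energy at ωB97M-V/def2-TZVP//B3LYP-D3(BJ)/def2-SVP in the gas phase, unless something else is named, and a barrier is counted from the complex of the two partners. The calculation splits the height of the saddle point into the reshaping of each molecule and the interaction between them, and the 21.2 kcal/mol of electronic energy to distort partner A, the 7.5 kcal/mol of electronic energy to distort partner B and the electronic interaction energy of -17.9 kcal/mol between them add up to the barrier of 10.8 kcal/mol in electronic energy above the separated molecules at B3LYP-D3(BJ)/def2-SVP in the gas phase. The direction of charge flow is also recorded, in that partner A has taken up 0.09 e of charge at the transition state. Between the two ends of the path the computation yields a reaction energy of -32.4 kcal/mol in electronic energy between the minima at the two ends of the path at ωB97M-V/def2-TZVP//B3LYP-D3(BJ)/def2-SVP in the gas phase. The height of the saddle point depends on the method applied to the fixed geometries, with a barrier of 20.2 kcal/mol in electronic energy above the complex of the two partners at B3LYP-D3(BJ)/def2-TZVP//B3LYP-D3(BJ)/def2-SVP in the gas phase as one value. The reference method returns a barrier of 22.4 kcal/mol in electronic energy above the complex of the two partners at ωB97M-V/def2-TZVP//B3LYP-D3(BJ)/def2-SVP in the gas phase. As to this height, the blind forecast of 24.0 kcal/mol for the barrier in electronic energy above the complex of the two partners at ωB97M-V/def2-TZVP//B3LYP-D3(BJ)/def2-SVP in the gas phase came out 1.6 kcal/mol too high, which counts as a hit.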